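Trust nothing that cannot be read off the drawing, so begin with the drawing: `COC(=O)C[C:2]#[N+:6][S-:8].CS[C:1](C)=[CH2:3]>>COC(=O)C[C:2]1=[N:6][S:8][CH2:3][C@:1]1(C)SC`. On the left, C2 carries a methylene group, and that methylene carries the methyl ester group. C2 is triply bonded to N6, which bears the formal positive charge. S8, bonded to N6, bears the formal negative charge. In the other molecule, C1 carries a methyl group and a methylthio group, and it is doubly bonded to C3, a bare methylene end. As drawn, from left to right, this step is a 1,3-dipolar cycloaddition of a nitrile sulfide to an alkene.

What must change is also there to be read. Two bonds form: C2-C1 and S8-C3. The labels pair the atoms plainly: C2 joins C1, the carbon with the methyl and methylthio groups, and S8 joins C3, the methylene end. C1-C3 drops to a single bond. C2-N6 is drawn triple on the left and double on the right. The product as drawn holds a five-membered ring. C1 keeps its methyl and methylthio groups, and C2 keeps the methylene that carries the ester group. The formal charges on N6 and S8 are gone from the right-hand side.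

A drawing gives the two sides and stops there. The rest is for the calculation to show. In what comes, energies are given in electronic energy at B3LYP-D3(BJ)/def2-SVP in the gas phase, unless something else is named, and a barrier is counted from the complex of the two partners, and bond orders are Wiberg bond orders in the IAO basis.

Take the pairs C2 and C1, S8 and C3: where do they stand, and at what price? At 26% of the stretch of the path in which the bonds change the electronic energy at B3LYP-D3(BJ)/def2-SVP in the gas phase is 17.4 kcal/mol above the complex of the two partners, with C2-C1 at 2.41 Å (bond order 0.16), S8-C3 at 2.74 Å (0.19).

How high is the pass between the two sides? The climb comes out as a barrier of 18.5 kcal/mol in electronic energy above the complex of the two partners at B3LYP-D3(BJ)/def2-SVP in the gas phase. Beside it stands a barrier of 21.3 kcal/mol in electronic energy above the complex of the two partners at ωB97M-V/def2-TZVP//B3LYP-D3(BJ)/def2-SVP in the gas phase.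

Where does the transition state lie? The transition state lies at 37% of the stretch of the path in which the bonds change. And how far have the bond changes come there? Judged by how far the bond changes have come, the transition state is early.

Does one of the new bonds, C2-C1 or S8-C3, get there sooner than the other? S8-C3 and C2-C1 are about equally far along at the transition state. And at the midpoint of each change? C2-C1 reaches half of its change at 51% of the stretch of the path in which the bonds change, and S8-C3 reaches half of its change at 51% of that stretch.

How many stages does the path have? The path has a single stage.

And C2-C1 and S8-C3 towards the close of that stretch? At 98% of the stretch of the path in which the bonds change the electronic energy at B3LYP-D3(BJ)/def2-SVP in the gas phase is 20.2 kcal/mol below the complex of the two partners, with C2-C1 at 1.58 Å (bond order 0.94), S8-C3 at 2.11 Å (0.90).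

At 98% of that stretch the path is not yet at its end: the energy there lies 12.7 kcal/mol above the minimum at the product end of the path. The calculation gives a reaction energy in electronic energy between the minima at the two ends of the path at B3LYP-D3(BJ)/def2-SVP in the gas phase that comes to -32.9 kcal/mol. With the geometries unchanged, a better level, ωB97M-V/def2-TZVP, gives this step a reaction energy of -42.1 kcal/mol.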